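`[CH:9]#[N+:3][NH-:7].O=[N+]([O-])/[CH:5]=[CH:4]/C1CC1`

The ring of atoms in which the bonds change has five members at the saddle point, C9, N3, N7, C4 and C5, and these atoms come from the two molecules of this reaction: `[CH:9]#[N+:3][NH-:7].O=[N+]([O-])/[CH:5]=[CH:4]/C1CC1>>O=[N+]([O-])[C@@H:5]1[CH:9]=[N:3][NH:7][C@H:4]1C1CC1`. The step drawn here, read from left to right, is a 1,3-dipolar cycloaddition of a nitrile imine to an alkene.

The nitrile imine, `[CH:9]#[N+:3][NH-:7]`, is a chain of three heavy atoms. C9, at one end, is a carbon that carries one hydrogen and is joined by a triple bond to N3. N3 is the central nitrogen and carries the formal positive charge. N7, at the other end, carries one hydrogen and the formal negative charge. Neither end of the chain bears any group beyond its hydrogen.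

The alkene, `O=[N+]([O-])/[CH:5]=[CH:4]/C1CC1`, has two carbons joined by a double bond, and each of them carries one hydrogen. C5 bears the nitro group, attached through its nitrogen. C4 bears the cyclopropyl group, and as drawn the two groups stand trans across the double bond. The cyclopropyl group is a three-membered carbon ring.

Two bonds form, and each joins one molecule to the other: C9-C5 and N7-C4. The carbon end of the chain thus goes to the carbon with the nitro group, and the nitrogen end goes to the carbon with the cyclopropyl group. C5-C4 drops to a single bond. C9-N3 goes from the triple bond as drawn to a double bond. N3 and N7 are joined by a single bond as drawn on both sides of the arrow. All the atoms of both molecules stay in the one product, `O=[N+]([O-])[C@@H]1C=NN[C@H]1C1CC1`.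

That product is a ring with the sequence C5, C9, N3, N7, C4 and back to C5. C9 still carries its hydrogen and is doubly bonded to N3. N7 keeps its hydrogen and has C4 as a new neighbour. The formal charges of the chain are gone, while the nitro group keeps its own pair. C5 holds the nitro group and one hydrogen, C4 the cyclopropyl group and one hydrogen, and both carbons are drawn as stereocentres.

A bond's progress is the share made of its change in Wiberg bond order from end to end of the path; the energies, electronic, in the gas phase, at B3LYP-D3(BJ)/def2-SVP, count from the complex of the two partners. This step's barrier is 11.7 kcal/mol and its reaction energy -51.1 kcal/mol. The saddle point has C9-C5 at 2.33 Å (bond order 0.24) and N7-C4 at 2.29 Å (bond order 0.27). The 273 steps of its class, computed alike, have a median of 23% for how far the two forming bonds have come at the saddle point, and eight of ten lie between 19% and 26%; here it is 26% on the mean: this step lies at the upper edge of that span, within a point of its end. Cut in two at their median reaction energy, -56.0 kcal/mol, these steps part so: the more downhill half has its saddle points at a median of 22%, the other half at 25%: in this class the bonds have come less far at the saddle points of the more downhill steps; this step is of the less downhill half. Three classes, computed alike and ordered by their median reaction energies, each with that median and, behind it, the median of how far the bonds have come at its saddle points: this step's own class, 273 steps: -56.0 kcal/mol, 23%; 43 steps of the kind a retro-Diels-Alder loss of an alkene from a bicyclooctadiene to an arene: -10.3 kcal/mol, 50%; 158 steps of the kind a loss of carbon monoxide from a furan-2,3-dione to an alpha-oxoketene: +18.8 kcal/mol, 69%. Within 4 points of the median of this step's class: there lie eight of ten or more of its steps, and so much a next step of the class has to allow for; less far the more downhill that next step is.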